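`C[C:6](C)=[S+:8][O-:3].C[C:5]#[CH:1]>>C[C:6]1(C)[S:8][O:3][C:5](C)=[CH:1]1`

`C[C:6](C)=[S+:8][O-:3].FC(F)(F)c1ccc([C:5]#[CH:1])cc1>>C[C:6]1(C)[S:8][O:3][C:5](c2ccc(C(F)(F)F)cc2)=[CH:1]1`

As drawn, from left to right, either reaction is a 1,3-dipolar cycloaddition of a sulfine (a thiocarbonyl oxide) to an alkyne.

The single change between the two structures is the group on C5: a methyl group in the methyl member, a 4-(trifluoromethyl)phenyl group in the 4-(trifluoromethyl)phenyl member. The sulfine partner is identical in both. Its C6 carries two methyl groups and a double bond to S8, and S8 carries O3, with the formal positive charge on S8 and the formal negative charge on O3. The other partner is a terminal alkyne in both members, and in the methyl member it is propyne. Its triple bond joins C1, which carries the hydrogen, to C5, which carries the varied group.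

In both members, C6-C1 forms and O3-C5 forms. No bond breaks outright. C6-S8 drops to a single bond, and C1-C5 drops to a double bond. Note the position: the varied group stands directly on C5, an atom that gains a new bond. In the 4-(trifluoromethyl)phenyl member, a benzene ring is attached to C5, and the trifluoromethyl group stands para to that attachment point.

Each product is a neutral five-membered ring, running C6, S8, O3, C5, C1 and back to C6. C6 keeps its two methyl groups, the double bond lies between C1 and C5, and C5 holds O3 and the varied group.

No structure is optimised anew for the other kind of energy: geometries and harmonic frequencies are those of B3LYP-D3(BJ)/def2-SVP; the level B3LYP-D3(BJ)/def2-SVP and the gas phase apply to every barrier here; at 1.0 kcal/mol or less a gap counts as too close to call; either member's barrier starts from the separated molecules; a free energy here means 298.15 K and an ideal gas at 1 atm for every molecule; at the saddle point the two molecules move as one: of two molecules' translation and rotation only one molecule's is left, and the free energy counts that loss where the electronic energy does not.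

For the methyl member the barrier in electronic energy is 14.2 kcal/mol, for the 4-(trifluoromethyl)phenyl member it is 12.8 kcal/mol; the 4-(trifluoromethyl)phenyl member's is the lower by 1.4 kcal/mol.

In free energy the calculation gives 27.2 kcal/mol for the methyl member and 25.4 kcal/mol for the 4-(trifluoromethyl)phenyl member, a gap of 1.8 kcal/mol with the 4-(trifluoromethyl)phenyl member as the lower.

The methyl member's barrier moves by +13.0 kcal/mol from electronic energy to free energy, the 4-(trifluoromethyl)phenyl member's by +12.6 kcal/mol; the 4-(trifluoromethyl)phenyl member's barrier less the methyl member's makes a gap of -1.4 kcal/mol before the change and of -1.8 kcal/mol after, a move of 0.4 kcal/mol.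

Across 562 counted pairs of 457 reactions in this class, by size, the median move is 13.5 kcal/mol for a barrier and 0.4 kcal/mol for a gap, and eight gaps of ten move by 0.7 kcal/mol or less; where the gap is called in electronic energy, in 276 pairs, the order holds in free energy in 221, turns in none and is too close to call in 55; this pair is among those counted.

Turning to a further pair of the class, the gap in electronic energy carries over to free energy as it is, within 0.7 kcal/mol in eight cases of ten; against a gap's 0.4 kcal/mol, a barrier's own median move is 13.5 kcal/mol: twice as much or more; these numbers are on the change of the kind of energy alone, not on how true the harmonic treatment is.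

Worked on this pair: a move of 0.4 kcal/mol, within the allowance of 0.7 kcal/mol; and the order stands: the lower barrier is the 4-(trifluoromethyl)phenyl member's in electronic energy and in free energy.

How often such an estimate holds was counted on some computed cases of the class; for further cases it may hold less often.

Oxidised sulfur needs a larger basis than def2-SVP. The electronic barriers are better taken from ωB97M-V/def2-TZVP, which on the same geometries gives 23.6 kcal/mol for the methyl member and 23.3 kcal/mol for the 4-(trifluoromethyl)phenyl member. By those values the two barriers are too close to rank. In free energy, by the same corrections as above, they become 36.6 kcal/mol for the methyl member and 35.9 kcal/mol for the 4-(trifluoromethyl)phenyl member, so there the two barriers are too close to rank.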